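The bonds to be made and altered stand in the reaction as drawn, `C[N-:4][N+:1]#[C:6]C(F)(F)F.C[C:7](C=O)=[CH2:3]>>C[N:4]1[N:1]=[C:6](C(F)(F)F)[C@@:7](C)(C=O)[CH2:3]1`: C6-C7 and N4-C3 are the two new bonds, C6-N1 drops to a double bond, C7-C3 drops to a single bond, and no bond breaks outright. The step drawn here, read from left to right, is a 1,3-dipolar cycloaddition of a nitrile imine to an alkene.

The nitrile imine is `C[N-:4][N+:1]#[C:6]C(F)(F)F`. Its reacting atoms run in a chain, N4, N1, C6. N4 carries a methyl group and the formal negative charge. N1, in the middle of the chain, carries the formal positive charge and has no substituent of its own. C6 is joined to N1 by the triple bond and bears a trifluoromethyl group. The alkene is `[CH2:3]=[C:7](C)C=O`. Its reacting atoms are C7 and C3, joined by the double bond. C3 is a methylene end. C7 is the substituted end: it bears a methyl group and a formyl group, and the carbon of that formyl group is attached directly to C7, so a carbon-oxygen double bond stands next to the reacting carbon-carbon double bond.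

The new bonds pair the ends of the two molecules in one particular way. C6, with its trifluoromethyl group, is bonded to C7, and N4, with its methyl group, is bonded to the methylene end C3. The two substituted carbons thus become directly bonded neighbours in the product, `C[N:4]1[CH2:3][C@:7](C)(C=O)[C:6](C(F)(F)F)=[N:1]1`. Its ring has five atoms: N4, N1, C6, C7 and C3. In that ring the trifluoromethyl group stays on C6, which is doubly bonded to N1, and C3 is a ring methylene between C7 and N4. C7 now carries four different groups, namely the methyl group, the formyl group, C6 and C3, and the product is drawn as one configuration at that centre. Both formal charges are absent from the product as drawn. N4-N1 is drawn as a single bond on both sides of the arrow, and the drawing alone is silent on any change in it. At the saddle point the reacting atoms form a ring of five atoms, and the carbon-oxygen double bond of the formyl group lies s-cis to the reacting C7-C3 double bond.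

A bond's progress is the share made of its change in Wiberg bond order from end to end of the path; the energies, electronic, in the gas phase, at B3LYP-D3(BJ)/def2-SVP, count from the complex of the two partners. 7.0 kcal/mol up to the saddle point, -59.3 kcal/mol from end to end of the path. The saddle point has C6-C7 at 2.43 Å (bond order 0.18) and N4-C3 at 2.30 Å (bond order 0.25). At the saddle point the two forming bonds have come 22% of their way on the mean; its class, 273 steps computed alike, has a median of 23%, with eight of ten from 19% to 26%: this step lies inside that span. These steps split at their median reaction energy, -56.0 kcal/mol: the more downhill half has its saddle points at a median of 22%, the other half at 25%: in this class the bonds have come less far at the saddle points of the more downhill steps; this step is of the more downhill half. Three classes computed alike, in the order of their median reaction energies, each with that median and with the median of how far the bonds have come at its saddle points: this step's own class, 273 steps: -56.0 kcal/mol, 23%; 120 steps of the kind a propargyl Claisen-type [3,3]-sigmatropic rearrangement to an allene: -24.9 kcal/mol, 38%; 58 steps of the kind a 1,5-electrocyclisation of a vinyldiazo compound to a 3H-pyrazole: -2.4 kcal/mol, 41%. Eight of ten or more of the steps of this step's class keep within 4 points of its median; allow for as much on a next step of the class; less far the more downhill that next step is. At the more reliable ωB97M-V/def2-TZVP the median reaction energy for the 1,5-electrocyclisation of a vinyldiazo compound to a 3H-pyrazole would be about -9 kcal/mol in place of -2.4 kcal/mol.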